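The alkyne `c1cc(C[C:2]#[CH:4])co1` offers two reacting carbons of unlike substitution: C4 carries a hydrogen, and C2 carries a methylene group that links it to a furan ring. The diazo compound `[CH2:8]=[N+:5]=[N-:6]` brings a carbon, C8, with two hydrogens, doubly bonded to N5; N5 bears the positive formal charge and the terminal nitrogen N6 the negative one. The furan ring stands apart from all of these atoms, joined to the alkyne only through that methylene group. The step as drawn is `[CH2:8]=[N+:5]=[N-:6].c1cc(C[C:2]#[CH:4])co1>>c1cc(C[C:2]2=[CH:4][N:6]=[N:5][CH2:8]2)co1`. The step drawn here, read from left to right, is a 1,3-dipolar cycloaddition of a diazo compound to an alkyne.

Two bonds form, C8-C2 and N6-C4. The drawing thus joins the methylene carbon of the diazo compound to the substituted alkyne carbon, and the terminal nitrogen to the alkyne carbon that carries hydrogen. The new ring holds five atoms, three from the diazo compound and two from the alkyne. In the drawn product, N6 is bonded to C4 and N5 to C8, so the two nitrogens lie side by side in the ring. C8 keeps both its hydrogens, C4 keeps its hydrogen, and C2 keeps its methylene group. C8-N5 drops to a single bond. C2-C4 is drawn triple in the alkyne and double in the ring.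

What the drawing leaves open is the energy along the path and the distances between the atoms that are to bond. Those come from the calculation. Here the level is B3LYP-D3(BJ)/def2-SVP in the gas phase, energies are told in electronic energy and a barrier is measured from the complex of the two partners, save where something else is named. Bond orders are Wiberg bond orders in the IAO basis.

The atoms to watch are C8 and C2 on one hand and N6 and C4 on the other, and 25% of the way along the stretch of the path in which the bonds change, the electronic energy at B3LYP-D3(BJ)/def2-SVP in the gas phase lies 17.6 kcal/mol above the complex of the two partners; C8-C2 measures 2.32 Å (bond order 0.23), N6-C4 measures 2.40 Å (0.19). Where does the transition state lie? The transition state is reached at 31% of the stretch of the path in which the bonds change. How high does the barrier stand? The calculation finds a barrier that comes to 18.2 kcal/mol above the complex of the two partners, in electronic energy at B3LYP-D3(BJ)/def2-SVP in the gas phase. Beside it stands a barrier that comes to 20.5 kcal/mol above the complex of the two partners, in electronic energy at ωB97M-V/def2-TZVP//B3LYP-D3(BJ)/def2-SVP in the gas phase. How far have the bond changes come at the transition state? Judged by how far the bond changes have come at the transition state, 27% on average (under 40% early, over 60% late), the transition state is early; the per cent of the stretch says where it lies on the way, which is another measure. The path runs in one stage.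

The bonds to read again are C8-C2 and N6-C4, and 76% of the way along the stretch of the path in which the bonds change, the electronic energy at B3LYP-D3(BJ)/def2-SVP in the gas phase lies 20.1 kcal/mol below the complex of the two partners; C8-C2 measures 1.63 Å (bond order 0.92), N6-C4 measures 1.90 Å (0.79). From the point at 76% of that stretch the energy has 30.2 kcal/mol yet to fall to the minimum at the product end of the path. The calculation gives a -50.3 kcal/mol reaction energy between the minima at the two ends of the path, in electronic energy at B3LYP-D3(BJ)/def2-SVP in the gas phase.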